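`[CH3:5][OH:1].Fc1cc(F)cc([C:8](C(F)F)=[O:2])c1`

H5-C8 and H1-O2 have to be made, and H5-C5 and O1-H1 have to be broken, in `[CH3:5][OH:1].Fc1cc(F)cc([C:8](C(F)F)=[O:2])c1>>[CH2:5]=[O:1].Fc1cc(F)cc([C@@H:8](C(F)F)[OH:2])c1`. The step drawn here, read from left to right, is an uncatalysed transfer of two hydrogens from an alcohol to a carbonyl group.

The alcohol is methanol, `[CH3:5][OH:1]`: its carbon C5 carries three hydrogens, H5 among them, and its oxygen O1 carries H1. The carbonyl partner is the ketone `[O:2]=[C:8](c1cc(F)cc(F)c1)C(F)F`. Its carbonyl carbon C8 is double-bonded to O2 and has two carbon substituents. One is a difluoromethyl group, a carbon bearing two fluorines and one hydrogen. The other is a benzene ring with a fluorine on each of the two positions meta to the ring carbon bonded to C8, and hydrogens on the other three open positions. In this ketone, neither C8 nor O2 carries a hydrogen. The step takes H5 from carbon to carbon and H1 from oxygen to oxygen. C5-O1 rises to a double bond, and C8-O2 drops to a single bond. One product is formaldehyde, `[CH2:5]=[O:1]`, in which C5 now bears two hydrogens and a doubly bonded O1. The other is the secondary alcohol `[OH:2][C@@H:8](c1cc(F)cc(F)c1)C(F)F`: C8 now bears the former H5, and O2 is a hydroxyl oxygen bearing the former H1. With four different groups on it, C8 is a new stereocentre, drawn as one mirror form.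

The two barriers told here count from the separated molecules; in this class two molecules meet at the saddle point; all at B3LYP-D3(BJ)/def2-SVP in the gas phase, the geometries and harmonic frequencies too. The zero-point energy is the vibrational energy left at absolute zero; the saddle point's share less the starting point's is added to the electronic barrier. This step has an electronic barrier of 21.2 kcal/mol; with zero-point energy it stands at 18.4 kcal/mol: a correction of -2.8 kcal/mol. Among 131 steps of this class the correction runs from -2.9 kcal/mol to -2.0 kcal/mol in four cases of five, with -2.4 kcal/mol as its median; the step told here lies inside that range. With only the electronic barrier of a further step in hand: take off 2.4 kcal/mol, keep 0.5 kcal/mol as margin; at least four of five counted steps lay inside. Applied here the rule yields 18.8 kcal/mol, the calculation 18.4 kcal/mol; that leaves 0.4 kcal/mol, which is inside the margin. With the geometries unchanged, a better level, ωB97M-V/def2-TZVP, gives this step an electronic barrier of 30.4 kcal/mol.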